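`CN1[CH2:3][CH:8]=[CH:7][CH2:9]1>>Cn1[cH:3][cH:8][cH:7][cH:9]1.[H][H]`

`CN1[CH2:3][CH:8]=[C:7](c2ccco2)[CH2:9]1>>Cn1[cH:3][cH:8][c:7](-c2ccco2)[cH:9]1.[H][H]`

The two reactions shown share their class: either one, taken from left to right as drawn, is a loss of dihydrogen from a five-membered ring (a 1,4-elimination across the ring).

Both the hydrogen member and the 2-furyl member are built on the same core: a five-membered ring of four carbons and one nitrogen, with a methyl group on that nitrogen. The left-hand side of each reaction holds one molecule, in which the methylene carbons C3 and C9 flank the nitrogen and the double bond C8-C7 lies opposite it. The right-hand side holds two molecules: dihydrogen and a ring with the double bonds C3-C8 and C7-C9. The same bonds change in both members. H3-H9 is the new bond, and H3-C3 and C9-H9 are lost. C3-C8 rises to a double bond, C7-C9 rises to a double bond, and C8-C7 drops to a single bond. The one change from member to member is the group on C7: a hydrogen in the hydrogen member, a 2-furyl group in the 2-furyl member. The 2-furyl group is a ring of four carbons and one oxygen, bonded through the carbon next to that oxygen. On the left-hand side, the group stands on a carbon of the double bond C8-C7, right next to C9, which bears H9. On the right-hand side, it stands on C7 as a member of the double bond C7-C9. C3, which bears H3 on the left-hand side, lies two bonds from C7 by way of C8.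

The same structures, those optimised at B3LYP-D3(BJ)/def2-SVP, are used at both levels; reaction energies are ranked with their signs, the more negative being the lower, and not ranked at 1.0 kcal/mol or less apart; the four reaction energies are electronic energies, computed for the gas phase; a reaction energy is, for both members, the difference between the separate, relaxed molecules of the two sides, left-hand side subtracted from right-hand side.

The reaction energies at B3LYP-D3(BJ)/def2-SVP are 3.6 kcal/mol (the hydrogen member) and 5.4 kcal/mol (the 2-furyl member): a difference of 1.8 kcal/mol, and the hydrogen member lies lower.

At ωB97M-V/def2-TZVP the hydrogen member shows a reaction energy of 5.3 kcal/mol, the 2-furyl member one of 7.0 kcal/mol; the two differ by 1.7 kcal/mol, with the hydrogen member the lower.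

The difference, the 2-furyl member's reaction energy less the hydrogen member's, is itself a reaction energy: that of a formal exchange, the 2-furyl member's reaction run forwards and the hydrogen member's run backwards.

From B3LYP-D3(BJ)/def2-SVP to ωB97M-V/def2-TZVP, +1.7 kcal/mol is the shift of the hydrogen member's reaction energy and +1.6 kcal/mol that of the 2-furyl member's: the difference goes from +1.8 kcal/mol to +1.7 kcal/mol, a change of 0.1 kcal/mol.

For this class the count runs over 213 pairs, which draw on 178 reactions: by size, reaction energies shift by 1.5 kcal/mol in the median and differences change by 0.1 kcal/mol; eight in ten differences change by no more than 0.3 kcal/mol; for the 88 pairs that can be ranked at B3LYP-D3(BJ)/def2-SVP, the ranking at ωB97M-V/def2-TZVP is the same in 83, reversed in none and too close to call in 5; that count includes this pair.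

If a further pair from the class is to be judged, carry the difference at B3LYP-D3(BJ)/def2-SVP over unchanged; eight times out of ten the difference at ωB97M-V/def2-TZVP lies within 0.3 kcal/mol of that; in 83 of the 88 ranked pairs the lower member stays the same; the 0.1 kcal/mol of a difference compares with 1.5 kcal/mol for a reaction energy on its own: at least double; the counts compare one setting with the other and give no verdict on either level.

The rule, applied to this pair, misses by 0.1 kcal/mol, within the 0.3 kcal/mol allowed; and the hydrogen member keeps the lower reaction energy from B3LYP-D3(BJ)/def2-SVP to ωB97M-V/def2-TZVP.

How often such an estimate holds was counted on some computed cases of the class; for further cases it may hold less often.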